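`CN(C)C(=O)[CH:6]=[N+:4]=[N-:9].COC[C:8]#[CH:2]>>COC[C:8]1=[CH:2][C@H:6](C(=O)N(C)C)[N:4]=[N:9]1`

`CN(C)C(=O)[CH:6]=[N+:4]=[N-:9].C[C:8]#[CH:2]>>CN(C)C(=O)[C@H:6]1[N:4]=[N:9][C:8](C)=[CH:2]1`

As drawn, from left to right, either reaction is a 1,3-dipolar cycloaddition of a diazo compound to an alkyne.

Both reactions use the same diazo compound, and I read it from the carbon end: C6 carries one hydrogen and a dimethylamide group, and it is joined to N4, which is joined to the end nitrogen N9. The drawing puts a positive formal charge on N4 and a negative one on N9. The partner in both is a terminal alkyne, with a hydrogen on C2 and a substituent on C8. The bond work is the same in the methoxymethyl member and the methyl member. C6-C2 forms and N9-C8 forms, which makes two new bonds. C6-N4 drops to a single bond, C2-C8 drops to a double bond, and no bond breaks as drawn. The one thing changed is the group on C8. In the methoxymethyl member it is a methylene carrying a methoxy group; in the methyl member it is a plain methyl. Either group sits directly on C8, an atom that takes on a new bond. Each product is a ring of five atoms, C6, N4, N9, C8 and C2, with a nitrogen-nitrogen double bond, a carbon-carbon double bond between C8 and C2, and the dimethylamide group on C6, which keeps its hydrogen.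

All barriers here are electronic energies in the gas phase; either member's barrier starts from the separated molecules; two barriers that lie 1.0 kcal/mol or less apart count as too close to call; the geometries come from B3LYP-D3(BJ)/def2-SVP for both levels.

At B3LYP/def2-SVP one finds a barrier of 21.2 kcal/mol for the methoxymethyl member and of 23.1 kcal/mol for the methyl member, a gap of 1.9 kcal/mol with the methoxymethyl member as the lower.

The barriers at B3LYP-D3(BJ)/def2-SVP are 14.0 kcal/mol for the methoxymethyl member and 16.7 kcal/mol for the methyl member, a gap of 2.7 kcal/mol with the methoxymethyl member as the lower.

Set against B3LYP/def2-SVP, B3LYP-D3(BJ)/def2-SVP moves the methoxymethyl member's barrier by -7.2 kcal/mol and the methyl member's by -6.4 kcal/mol; with its sign, as the methyl member's barrier less the methoxymethyl member's, the gap reads +1.9 kcal/mol and then +2.7 kcal/mol: a move of 0.8 kcal/mol.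

With 407 pairs of 380 reactions of this class counted, by size, the median move is 7.0 kcal/mol for a barrier and 0.7 kcal/mol for a gap, and eight gaps of ten move by 1.7 kcal/mol or less; 283 of the pairs have a gap that is called at B3LYP/def2-SVP: at B3LYP-D3(BJ)/def2-SVP the order is kept in 221 of these, turned round in 13 and too close to call in 49; this pair is among those counted.

For a further pair of this class, the estimate of the gap at B3LYP-D3(BJ)/def2-SVP is the gap at B3LYP/def2-SVP, to within 1.7 kcal/mol in eight cases of ten; the barriers themselves move at least twice as far: 7.0 kcal/mol in the median against 0.7 kcal/mol; the 1.7 kcal/mol comes from the spread of the gaps' moves and says nothing of the error of either level.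

For this pair the gap's move is 0.8 kcal/mol: within the 1.7 kcal/mol that covers eight cases of ten; the pair's order holds: the methoxymethyl member has the lower barrier at B3LYP/def2-SVP and at B3LYP-D3(BJ)/def2-SVP.

How often such an estimate holds was counted on some computed cases of the class; for further cases it may hold less often.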